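Two bonds have to break in `CC(C)(C)C[C@@:8]1([Cl:9])[N:1]=[N:6]1>>CC(C)(C)C[C:8][Cl:9].[N:1]#[N:6]`: C8-N1 and C8-N6. As drawn, from left to right, this step is a loss of dinitrogen from a diazirine to a carbene.

The reactant holds a three-membered ring. Its carbon, C8, carries Cl9 and a methylene group that leads on to a tert-butyl group, and its two nitrogens, N1 and N6, are joined by a double bond. No bond forms in the drawing. N1-N6 rises to a triple bond in the departing dinitrogen, and C8 is left with Cl9 and the methylene group alone. The drawing leaves several things open: the route between the two sides, the shape of the ring at the saddle point, and the height of the climb.

Does anything stand between the two sides on this route? The path has a single stage.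

How do the two ring bonds change on that route? Do they reach the same length? The optimised reactant has C8-N1 measuring 1.45 Å at the reactant end of the path and C8-N6 measuring 1.45 Å. The two bonds then stand at 1.78 Å for C8-N1 and 2.07 Å for C8-N6 at the transition state.

How much bonding remains in them at that point? Here the bond orders are of Wiberg's kind, in the IAO basis and the charges are IAO charges, at B3LYP-D3(BJ)/def2-SVP. The bond order of C8-N6 at the transition state, 0.50, is smaller than that of C8-N1, 0.62. C8-N1 has covered 36% of the way to its product bond order at the transition state, and C8-N6 has covered 48% of the way to its product bond order.

Where does that place the saddle point between reactant and product? The two breaking bonds have made 42% of their change in bond order on average, and the saddle point is central.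

What of the remaining bonds at the reacting carbon and between the nitrogens? The saddle point has N1-N6 with a bond order of 2.41 at the transition state and C8-Cl9 with a bond order of 1.15.

Does the ring carbon take up electrons as the ring opens? The calculation places a charge of 0.15 e on C8 at the reactant end of the path and a charge of -0.06 e on C8 at the transition state.

Now the climb itself, and how it depends on the method. Energies are given in free energy (harmonic, 1 M) at ωB97M-V/def2-TZVP//B3LYP-D3(BJ)/def2-SVP in the gas phase, unless something else is named, and a barrier is counted from the reactant at its lowest located minimum. Across the methods tried, keeping the structures of the saddle point and of the minima on both sides as B3LYP-D3(BJ)/def2-SVP gave them, the barrier in free energy (harmonic, 1 M) above the reactant at its lowest located minimum in the gas phase is 32.4 kcal/mol at B3LYP-D3(BJ)/def2-SVP, 27.0 kcal/mol at B3LYP-D3(BJ)/def2-TZVP, 36.2 kcal/mol at M06-2X/6-311+G(d,p), 35.5 kcal/mol at ωB97X-D/6-311+G(d,p) and 32.3 kcal/mol at ωB97M-V/def2-TZVP.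

Does a surrounding medium shift the barrier? For one such model, going from the gas phase to the SMD (solvation model based on density) continuum model of acetonitrile at B3LYP-D3(BJ)/def2-SVP, in electronic energy, moves the barrier, counted from the reactant at its lowest located minimum, by 0.9 kcal/mol, which counts as about the same.

Where does the step end, once dinitrogen and the carbene have parted? The step closes with a reaction energy in free energy (harmonic, 1 M) between the separate, relaxed molecules of the two sides at ωB97M-V/def2-TZVP//B3LYP-D3(BJ)/def2-SVP in the gas phase that comes to -6.1 kcal/mol.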